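`CC/[CH:6]=[N+:5](/C)[O-:2].C[C:8](C)=[CH:1][N+](=O)[O-]`

Five atoms make up the ring in which the bonds of this step change: C6, N5 and O2 in one molecule, C8 and C1 in the other. The reaction as drawn is `CC/[CH:6]=[N+:5](/C)[O-:2].C[C:8](C)=[CH:1][N+](=O)[O-]>>CC[C@@H:6]1[N:5](C)[O:2][C@@H:1]([N+](=O)[O-])[C:8]1(C)C`. As drawn, from left to right, this step is a 1,3-dipolar cycloaddition of a nitrone to an alkene.

In the nitrone, C6 carries an ethyl group and a hydrogen and is double-bonded to N5. N5 carries a methyl group and a formal positive charge, and O2, bonded to N5, carries a formal negative charge. In the alkene, C8 carries two methyl groups and is double-bonded to C1, and C1 carries a hydrogen and the nitro group.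

Reading across the arrow, two bonds form, C6-C8 and O2-C1, and these close the five-membered ring of the product, in which O2 stays bonded to N5 and C1 stays bonded to C8. C6-N5 drops to a single bond, and C8-C1 drops to a single bond. N5-O2 is drawn as a single bond on both sides of the arrow. N5 and O2 carry no formal charge in the product, whereas the nitro group on C1 is drawn as in the alkene. C6 and C1 are drawn as stereocentres there. The transition state discussed here is the endo one, with the nitro group as the reference group.

The structures alone say nothing on how high the barrier between the two ends stands, or where on the path it comes. Here the level is B3LYP-D3(BJ)/def2-SVP in the gas phase, energies are told in electronic energy and a barrier is measured from the complex of the two partners, save where something else is named. The bond orders are of Wiberg's kind, in the IAO basis.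

The atoms to watch are the two pairs that end up bonded, C6 with C8 and O2 with C1. How far apart are these pairs in the middle of the stretch in which the bonds change? 50% into the stretch of the path in which the bonds change, the electronic energy at B3LYP-D3(BJ)/def2-SVP in the gas phase stands at 20.3 kcal/mol above the complex of the two partners; C6-C8 is 2.08 Å long (bond order 0.47), O2-C1 is 2.10 Å long (0.34).

Where does the transition state lie? The transition state comes at 51% of the stretch of the path in which the bonds change.

How high is the barrier? The calculation gives a 20.3 kcal/mol barrier at B3LYP-D3(BJ)/def2-SVP in the gas phase, in electronic energy, above the complex of the two partners. Right beside it stands a 24.0 kcal/mol barrier at ωB97M-V/def2-TZVP//B3LYP-D3(BJ)/def2-SVP in the gas phase, in electronic energy, above the complex of the two partners.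

Is the transition state early or late? Early or late is judged here by the bond orders: on average the two forming bonds have come 43% of their way at the transition state (early under 40%, late over 60%), which makes it central; the place on the way, in per cent of the stretch, is a second measure. The path has a single stage.

What do C6-C8 and O2-C1 look like on the product side of the barrier? 96% into the stretch of the path in which the bonds change, the electronic energy at B3LYP-D3(BJ)/def2-SVP in the gas phase stands at 5.4 kcal/mol below the complex of the two partners; C6-C8 is 1.62 Å long (bond order 0.91), O2-C1 is 1.51 Å long (0.91). The path goes on beyond the point at 96% of that stretch: the energy there is still 12.0 kcal/mol above the minimum at the product end of the path. The step has a -17.4 kcal/mol reaction energy at B3LYP-D3(BJ)/def2-SVP in the gas phase, in electronic energy, between the minima at the two ends of the path.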